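What has to change in the step `CC[B:9](CC)[CH2:2][C:7](C)=[O:4]>>CC[B:9](CC)[O:4][C:7](C)=[CH2:2]`, and how high is its barrier?

Start with the bonds: B9-O4 has to be made and B9-C2 has to be broken. As drawn, from left to right, this step is a 1,3-shift of boron from carbon to oxygen in an alpha-boryl ketone.

Now read the reactant along its reacting atoms. B9 is a boron atom with three neighbours: two ethyl groups and C2. The drawing has no bond between B9 and O4. C2 is a methylene carbon: it carries two hydrogens, and its other partners are B9 and C7. C7 is the carbonyl carbon; it carries a methyl group and is double-bonded to O4. O4 is the carbonyl oxygen, and C7 is its one neighbour. The reacting atoms make an open chain of four, B9, C2, C7, O4, with boron at one end and oxygen at the other. No atom in the drawing carries a formal charge, and neither molecule holds a ring. The ethyl groups, the methyl group and the two hydrogens on C2 keep their bonds through the step: none of these stands among the bonds that change.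

Two further bonds change their order. C2-C7 rises to a double bond, and C7-O4 drops to a single bond. What is new in the product is the B9-O4 bond and the C2-C7 double bond: B9 now bears two ethyl groups and O4, O4 bridges B9 and C7, and C2 is a terminal methylene carbon.

The geometries come from B3LYP-D3(BJ)/def2-SVP; the barriers, electronic energies in the gas phase, count from the reactant at its lowest located minimum. From B3LYP/def2-SVP to B3LYP-D3(BJ)/def2-SVP this step's barrier goes from 9.9 kcal/mol to 10.0 kcal/mol: by +0.1 kcal/mol. In its class, 41 steps computed alike, the same change comes to +0.9 kcal/mol in the median and to between +0.1 kcal/mol and +1.4 kcal/mol in eight of ten: this step lies at the lower edge of that span. For a next step of this class computed alike: add the class's median to the barrier at B3LYP/def2-SVP and allow for 0.8 kcal/mol: in eight of ten or more of these steps the sum lay that near the barrier at B3LYP-D3(BJ)/def2-SVP. On this step itself 9.9 kcal/mol with the median added gives 10.8 kcal/mol, 0.8 kcal/mol from the 10.0 kcal/mol at B3LYP-D3(BJ)/def2-SVP: within that allowance; without the median added the miss is 0.1 kcal/mol; this step is itself among the 41 steps counted.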